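`CO[C:2]#[CH:5].N#CCO[BH:6]OCC#N`

C5-B6 and C2-H6 have to be made, and B6-H6 has to be broken, in `CO[C:2]#[CH:5].N#CCO[BH:6]OCC#N>>CO/[CH:2]=[CH:5]/[B:6](OCC#N)OCC#N`. The step drawn here, read from left to right, is a hydroboration of an alkyne by a free monomeric borane, boron and hydrogen adding to one side over four centres.

What does the alkyne bring to these bonds? In `CO[C:2]#[CH:5]`, C2 and C5 are the two carbons of the triple bond. C2 bears a methoxy group through its oxygen, and C5 is the terminal carbon, with a hydrogen of its own.

What does the borane bring? In `N#CCO[BH:6]OCC#N`, B6 bears H6 and two oxygen atoms. Each of those oxygens carries a methylene group, and each methylene group ends in a cyano group.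

What does each reacting atom bear in the product? In `CO/[CH:2]=[CH:5]/[B:6](OCC#N)OCC#N`, C2 bears the former H6 and the methoxy group, C5 bears B6 and its hydrogen, and B6 bears C5 and the two oxygen atoms. C5-C2, a triple bond in the alkyne, is a double bond here.

Barriers from the separated molecules, in electronic energy, in the gas phase, on geometries optimised at B3LYP-D3(BJ)/def2-SVP. The barrier of this step: 10.8 kcal/mol at B3LYP-D3(BJ)/def2-SVP; 12.9 kcal/mol at ωB97M-V/def2-TZVP; the move, +2.1 kcal/mol. That move has a median of +1.5 kcal/mol in its class (67 steps computed alike) and runs from +1.0 kcal/mol to +2.9 kcal/mol in eight of ten: this step lies inside that span. For a next step computed alike expect the barrier at ωB97M-V/def2-TZVP within 1.4 kcal/mol of its barrier at B3LYP-D3(BJ)/def2-SVP plus the class's median: in the class itself that held for eight of ten or more of the steps. On this step itself the barrier at B3LYP-D3(BJ)/def2-SVP lies 2.1 kcal/mol from the one at ωB97M-V/def2-TZVP; the median added brings it to 12.3 kcal/mol, 0.6 kcal/mol away: within the allowance. This step is itself among the 67 steps counted.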